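`COC(=O)C[N+:3](=[CH2:2])[O-:5].CC[C:8](C)=[CH2:9]`

Five atoms make up the ring in which the bonds change, C2, N3, O5, C8 and C9, and the step that links them is `COC(=O)C[N+:3](=[CH2:2])[O-:5].CC[C:8](C)=[CH2:9]>>CC[C@@:8]1(C)[O:5][N:3](CC(=O)OC)[CH2:2][CH2:9]1`. As drawn, from left to right, this step is a 1,3-dipolar cycloaddition of a nitrone to an alkene. In the nitrone `[CH2:2]=[N+:3]([O-:5])CC(=O)OC`, C2 is doubly bonded to N3, which bears the positive formal charge, and O5 bears the negative one; N3 also carries the side chain with the ester group. In the alkene `[CH2:9]=[C:8](C)CC`, C8 bears a methyl and an ethyl group and is doubly bonded to the methylene end C9. C2-C9 and O5-C8 form, while C2-N3 and C9-C8 each drop to a single bond. The saddle point is the endo one, with methyl as the reference group on the alkene.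

How high is the barrier of this step, and what becomes of its number when the kind of energy or the level of theory is exchanged while the saddle point stays the same? Here the level is ωB97M-V/def2-TZVP//B3LYP-D3(BJ)/def2-SVP in the gas phase, energies are told in electronic energy and a barrier is measured from the separated molecules, save where something else is named. On that footing the step has an 11.3 kcal/mol barrier in electronic energy above the separated molecules at ωB97M-V/def2-TZVP//B3LYP-D3(BJ)/def2-SVP in the gas phase. Zero-point energy is the first correction, and with it the step has a 12.4 kcal/mol barrier in electronic energy with zero-point energy above the separated molecules at ωB97M-V/def2-TZVP//B3LYP-D3(BJ)/def2-SVP in the gas phase. Enthalpy comes next, with a 12.0 kcal/mol barrier in enthalpy above the separated molecules at ωB97M-V/def2-TZVP//B3LYP-D3(BJ)/def2-SVP in the gas phase. Free energy then brings a 24.9 kcal/mol barrier in free energy (harmonic, 1 atm) above the separated molecules at ωB97M-V/def2-TZVP//B3LYP-D3(BJ)/def2-SVP in the gas phase. The treatment of low modes after Grimme gives each vibration an entropy between that of a harmonic oscillator and that of a free rotor, closer to the rotor the softer the vibration, while zero-point energy and enthalpy stay harmonic. That treatment yields a 25.9 kcal/mol barrier in free energy (low modes after Grimme, 1 atm) above the separated molecules at ωB97M-V/def2-TZVP//B3LYP-D3(BJ)/def2-SVP in the gas phase. Passing to the other standard state brings a 24.0 kcal/mol barrier in free energy (low modes after Grimme, 1 M) above the separated molecules at ωB97M-V/def2-TZVP//B3LYP-D3(BJ)/def2-SVP in the gas phase. The harmonic treatment on that standard state comes to a 23.0 kcal/mol barrier in free energy (harmonic, 1 M) above the separated molecules at ωB97M-V/def2-TZVP//B3LYP-D3(BJ)/def2-SVP in the gas phase.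

The barrier in electronic energy above the separated molecules in the gas phase, always with the saddle point and the minima on both sides as optimised at B3LYP-D3(BJ)/def2-SVP, comes to 5.5 kcal/mol at B3LYP-D3(BJ)/def2-SVP, 4.8 kcal/mol at B3LYP-D3(BJ)/6-31G(d), 4.8 kcal/mol at PBE0-D3(BJ)/def2-SVP, 12.8 kcal/mol at ωB97X-D/def2-TZVP and 11.3 kcal/mol at ωB97M-V/def2-TZVP. Against the geometry's own level, going from B3LYP-D3(BJ)/def2-SVP to B3LYP-D3(BJ)/6-31G(d)//B3LYP-D3(BJ)/def2-SVP, in electronic energy in the gas phase, moves the barrier, counted from the separated molecules, by 0.7 kcal/mol: the two values count as about the same. Next to it, going from B3LYP-D3(BJ)/def2-SVP to PBE0-D3(BJ)/def2-SVP//B3LYP-D3(BJ)/def2-SVP, in electronic energy in the gas phase, moves the barrier, counted from the separated molecules, by 0.7 kcal/mol: the two values count as about the same. Last, going from B3LYP-D3(BJ)/def2-SVP to ωB97X-D/def2-TZVP//B3LYP-D3(BJ)/def2-SVP, in electronic energy in the gas phase, raises the barrier, counted from the separated molecules, by 7.3 kcal/mol.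

Where does the step lead, once `CC[C@]1(C)CCN(CC(=O)OC)O1` has formed? The calculation finds a reaction energy of -27.3 kcal/mol in electronic energy between the minima at the two ends of the path at B3LYP-D3(BJ)/def2-SVP in the gas phase. The step ends with a reaction energy of -33.6 kcal/mol in electronic energy between the minima at the two ends of the path at ωB97M-V/def2-TZVP//B3LYP-D3(BJ)/def2-SVP in the gas phase.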